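`[OH:4][CH3:1].CC(C)[C:8](N)=[O:7]`

Six atoms make up the ring in which the bonds change at the saddle point: C1, H1, C8, O7, H4 and O4. The methanol `[OH:4][CH3:1]` supplies C1, O4 and both hydrogens that move; the amide `CC(C)[C:8](N)=[O:7]` supplies its carbonyl atoms C8 and O7. Written with labels, the step is `[OH:4][CH3:1].CC(C)[C:8](N)=[O:7]>>[O:4]=[CH2:1].CC(C)[CH:8](N)[OH:7]`. Going round the ring, C1-H1 breaks and C8-H1 forms, so H1 passes from carbon to carbon. On the other side, O4-H4 breaks and O7-H4 forms, so H4 passes from oxygen to oxygen. Two bonds break and two bonds form in the same step. The two remaining edges of the ring change their order: C1-O4 rises to a double bond, and C8-O7 drops to a single bond. The products are formaldehyde, `[CH2:1]=[O:4]`, and the amino alcohol `CC(C)[CH:8](N)[OH:7]`, in which C8 carries the isopropyl group, the amino group, the former H1 and the new hydroxyl group.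

The saddle point and the minima on both sides were optimised at B3LYP-D3(BJ)/def2-SVP in the gas phase; each further level enters as a single point on those geometries. Three questions are open. How high is the barrier at the level of the geometries? What part of that number belongs to the dispersion term? What does each of the further levels do to it?

A convention for the energies is needed at this point: unless something else is named, an energy here is an electronic energy at B3LYP-D3(BJ)/def2-SVP in the gas phase, and a barrier is counted from the separated molecules.

The shifts are taken before the barriers, beginning with the dispersion term. In the calculation, at B3LYP-D3(BJ)/def2-SVP, in electronic energy, the D3(BJ) dispersion term lowers the barrier, counted from the separated molecules, by 4.6 kcal/mol. Next come the two levels with another functional and another basis set. For the one, set against B3LYP-D3(BJ)/def2-SVP, M06-2X/def2-TZVP//B3LYP-D3(BJ)/def2-SVP raises the barrier, counted from the separated molecules, by 7.1 kcal/mol, both in electronic energy in the gas phase. For the other, set against B3LYP-D3(BJ)/def2-SVP, ωB97M-V/def2-TZVP//B3LYP-D3(BJ)/def2-SVP raises the barrier, counted from the separated molecules, by 8.3 kcal/mol, both in electronic energy in the gas phase.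

The barriers themselves come in the same order of levels: with the saddle point and the minima on both sides kept as optimised at B3LYP-D3(BJ)/def2-SVP, the barrier in electronic energy above the separated molecules in the gas phase comes to 35.2 kcal/mol at B3LYP-D3(BJ)/def2-SVP, 39.8 kcal/mol at B3LYP/def2-SVP, 42.3 kcal/mol at M06-2X/def2-TZVP and 43.4 kcal/mol at ωB97M-V/def2-TZVP.

What remains is the energy balance between the two sides of the step, again level by level. The level of the geometries yields a reaction energy of 23.1 kcal/mol in electronic energy between the separate, relaxed molecules of the two sides at B3LYP-D3(BJ)/def2-SVP in the gas phase. Leaving the dispersion term out, one obtains a reaction energy of 24.1 kcal/mol in electronic energy between the separate, relaxed molecules of the two sides at B3LYP/def2-SVP//B3LYP-D3(BJ)/def2-SVP in the gas phase. The third value is a reaction energy of 22.6 kcal/mol in electronic energy between the separate, relaxed molecules of the two sides at M06-2X/def2-TZVP//B3LYP-D3(BJ)/def2-SVP in the gas phase. The fourth is a reaction energy of 22.4 kcal/mol in electronic energy between the separate, relaxed molecules of the two sides at ωB97M-V/def2-TZVP//B3LYP-D3(BJ)/def2-SVP in the gas phase.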